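`Cc1ccc([C@@:1]2(C)[CH2:6][CH:2]=[N:3]2)cc1>>Cc1ccc(/[C:1](C)=[N:3]\[CH:2]=[CH2:6])cc1`

`C[C@@:1]1(C#N)[CH2:6][CH:2]=[N:3]1>>C/[C:1](C#N)=[N:3]/[CH:2]=[CH2:6]`

Read from left to right, both reactions drawn here are of one class: each is a four-electron ring opening of a 1-azetine.

A single group separates the two structures: the 4-methylphenyl member carries a 4-methylphenyl ring at the position where the cyano member carries a cyano group. Each reactant is a four-membered ring of three carbons and one nitrogen, with one carbon-nitrogen double bond inside the ring. Around the ring the atoms run C1, C6, C2, N3, and the N3-C1 bond closes it. C1 is a quaternary carbon bearing a methyl group and the varied group. C6 is a methylene carbon, and C2 carries one hydrogen and a double bond to N3. The bond changes are the same in both members. C6-C1 breaks, and no bond forms between atoms that were unbonded. C2-N3 drops to a single bond, while C6-C2 and N3-C1 each rise to a double bond. The varied group stands directly on C1, an atom of the breaking bond C6-C1, and it stays there in the product, as does the methyl group. Each product is an open chain: C1 is double-bonded to N3, and N3 bears a vinyl unit made of C2 and C6.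

No structure is optimised anew for either level: the geometries are those of B3LYP-D3(BJ)/def2-SVP; two barriers that lie 1.0 kcal/mol or less apart count as too close to call; the barriers are given in electronic energy, in the gas phase; either member's barrier starts from the reactant at its lowest located minimum.

At B3LYP/def2-SVP the calculation gives 33.1 kcal/mol for the 4-methylphenyl member and 31.8 kcal/mol for the cyano member; the cyano member's is the lower by 1.3 kcal/mol.

At B3LYP-D3(BJ)/def2-SVP, the 4-methylphenyl member has a barrier of 32.8 kcal/mol and the cyano member one of 31.6 kcal/mol; the gap is 1.2 kcal/mol, and the lower barrier is the cyano member's.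

The change from B3LYP/def2-SVP to B3LYP-D3(BJ)/def2-SVP moves the 4-methylphenyl member's barrier by -0.3 kcal/mol and the cyano member's by -0.2 kcal/mol; the cyano member's barrier less the 4-methylphenyl member's makes a gap of -1.3 kcal/mol before the change and of -1.2 kcal/mol after, a move of 0.1 kcal/mol.

For the 399 pairs counted in this class, which 336 reactions make up, the median size of a barrier's move is 0.3 kcal/mol, that of a gap's move 0.2 kcal/mol; 0.8 kcal/mol or less is the move of eight gaps in ten; of the 266 pairs whose gap is called at B3LYP/def2-SVP, the order at B3LYP-D3(BJ)/def2-SVP is the same in 254, the reverse in none and too close to call in 12; this pair is one of those counted.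

When a further pair of the class is taken up, take the gap at B3LYP/def2-SVP as the estimate of the gap at B3LYP-D3(BJ)/def2-SVP, usually to within 0.8 kcal/mol; against a gap's 0.2 kcal/mol, a barrier's own median move is 0.3 kcal/mol: more, but not twice as much; what is counted is what the change of level does to a pair's gap, not the error of either level.

Here the gap moves by 0.1 kcal/mol, which is within the allowance of 0.8 kcal/mol; the pair's order holds: the cyano member has the lower barrier at B3LYP/def2-SVP and at B3LYP-D3(BJ)/def2-SVP.

How often such an estimate holds was counted on some computed cases of the class; for further cases it may hold less often.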